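How high is the free-energy barrier of `CCOC(=O)C[S:3]C.C=C[CH2:8][Cl:2]>>C=C[CH2:8][S@@+:3](C)CC(=O)OCC.[Cl-:2]`, how long are the two changing bonds at the transition state, and where on the path does that state stand?

The forecaster had before it the structures, the bonds that change, the level and the medium, and it had no number of the calculation. The step drawn here, read from left to right, is a bimolecular alkylation of a sulfide by an alkyl halide to a sulfonium salt. Partner A is `CCOC(=O)C[S:3]C`, which bears S3, and partner B is `C=C[CH2:8][Cl:2]`, which bears Cl2 and C8. S3 carries a methyl group and a methylene group that bears the ester group, and C8 carries the vinyl group and Cl2. S3-C8 forms and C8-Cl2 breaks in the same step, and the right-hand side shows a sulfonium cation and a chloride ion.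

The forecaster reasoned that charge is created from neutral partners and that the polar medium should stabilise the transition state. The forecaster argued that bringing two molecules together costs entropy, which should raise the free-energy barrier. The forecaster expected the ester group to make S3 somewhat less nucleophilic than the sulfur of a plain dialkyl sulfide. The forecaster argued that sulfur is soft and polarizable and should pair well with a soft carbon electrophile. The vinyl group next to C8 was expected to lower the barrier relative to a saturated primary chloride. The forecaster judged chloride a reasonable leaving group. From these the forecaster inferred one figure for the barrier.

The forecaster reasoned that sulfur is a large atom, so the forming bond should be long at the transition state. The breaking carbon-chlorine bond was expected to be stretched as well. The forecaster reasoned that the charged product would be less stable than the neutral reactants, so the transition state should lie past the midpoint. The forecaster concluded that the transition state would be late.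

In the calculation, the path has a single stage. The optimised structures have C8-Cl2 at 1.85 Å at the reactant end of the path and C8-Cl2 at 2.54 Å at the transition state. The forecast of 2.35 Å for C8-Cl2 was 0.19 Å too short. For the new bond, the path has S3-C8 at 1.85 Å at the product end of the path and S3-C8 at 2.58 Å at the transition state. The forecast of 2.50 Å for S3-C8 was 0.08 Å too short, which counts as a hit.

Next comes the position on the path, and for it the bond orders are of Wiberg's kind, in the IAO basis and the charges are IAO charges, at B3LYP-D3(BJ)/ma-def2-SVP (with p functions on hydrogen). The structure has a bond order of 0.32 for S3-C8 at the transition state and a bond order of 0.31 for C8-Cl2. S3-C8 stands at 34% of its change in bond order, and C8-Cl2 stands at 67% of its change in bond order. On average the two forming and breaking bonds stand at 51% of their change in bond order, with a synchronicity of 0.68 at the transition state. The blind forecast that the transition state would be late does not hold: this is a central transition state. Of the two bonds, at the transition state, S3-C8 is less advanced than C8-Cl2. Along the path C8-Cl2 changes before S3-C8.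

The atoms come next. The calculation places -0.19 e on Cl2 at the reactant end of the path and -0.73 e on Cl2 at the transition state. The same two points carry 0.08 e on S3 at the reactant end of the path and 0.30 e on S3 at the transition state.

The energies remain, and energies are given in free energy (low modes after Grimme, 1 atm) at ωB97M-V/def2-TZVP//B3LYP-D3(BJ)/ma-def2-SVP (with p functions on hydrogen) in a conductor-like polarizable continuum model of acetonitrile, unless something else is named, and a barrier is counted from the separated molecules; the geometries were optimised in that medium too. For the frontier orbitals, the gap from the HOMO of partner A to the LUMO of partner B at B3LYP-D3(BJ)/ma-def2-SVP (with p functions on hydrogen), 5.6 eV, is smaller than the gap from the HOMO of partner B to the LUMO of partner A at B3LYP-D3(BJ)/ma-def2-SVP (with p functions on hydrogen), 6.9 eV. As for distortion and interaction, the 0.3 kcal/mol of electronic energy to distort partner A, the 19.7 kcal/mol of electronic energy to distort partner B and the electronic interaction energy of -11.1 kcal/mol between them add up to the barrier of 8.9 kcal/mol in electronic energy above the separated molecules at B3LYP-D3(BJ)/ma-def2-SVP (with p functions on hydrogen) in a conductor-like polarizable continuum model of acetonitrile. On the medium, going from the gas phase to a conductor-like polarizable continuum model of acetonitrile at B3LYP-D3(BJ)/ma-def2-SVP (with p functions on hydrogen), both on the geometries optimised in a conductor-like polarizable continuum model of acetonitrile, in electronic energy, lowers the barrier, counted from the separated molecules, by 13.4 kcal/mol. For the overall step the calculation gives a reaction energy in free energy (low modes after Grimme, 1 atm) between the separate, relaxed molecules of the two sides at ωB97M-V/def2-TZVP//B3LYP-D3(BJ)/ma-def2-SVP (with p functions on hydrogen) in a conductor-like polarizable continuum model of acetonitrile that comes to 8.8 kcal/mol.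

What remains is the height of the climb. Keeping the structures of the saddle point and of the minima on both sides as B3LYP-D3(BJ)/ma-def2-SVP (with p functions on hydrogen) gave them, the barrier in free energy (low modes after Grimme, 1 atm) above the separated molecules in a conductor-like polarizable continuum model of acetonitrile is 21.3 kcal/mol at B3LYP-D3(BJ)/ma-def2-SVP (with p functions on hydrogen), 24.5 kcal/mol at B3LYP-D3(BJ)/def2-TZVP, 33.5 kcal/mol at M06-2X/def2-TZVP, 29.1 kcal/mol at PBE0-D3(BJ)/def2-TZVP and 32.9 kcal/mol at ωB97M-V/def2-TZVP. The blind forecast of 27.0 kcal/mol for the barrier in free energy (low modes after Grimme, 1 atm) above the separated molecules at ωB97M-V/def2-TZVP//B3LYP-D3(BJ)/ma-def2-SVP (with p functions on hydrogen) in a conductor-like polarizable continuum model of acetonitrile was 5.9 kcal/mol too low.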